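`C[C@:9]1(C2CCC2)[CH2:4][C:3](=O)[O:2]1`

C9 carries a methyl group and a cyclobutyl group; beside it in the ring stand O2 and the methylene carbon C4, and C3 is the carbonyl carbon between C4 and O2. The labelled reactant is `C[C@:9]1(C2CCC2)[CH2:4][C:3](=O)[O:2]1`, and the whole step as drawn is `C[C@:9]1(C2CCC2)[CH2:4][C:3](=O)[O:2]1>>C[C:9](C1CCC1)=[O:2].O=[C:3]=[CH2:4]`.

As drawn, from left to right, this step is a [2+2] cycloreversion of a beta-lactone to a ketene and a carbonyl compound.

What does each side hold? The left side is one molecule, a lactone whose ring has four atoms. The right side is two molecules: the ketone `CC(=O)C1CCC1` and ketene itself, `C=C=O`.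

Where do the labelled atoms end up? C9 and O2 stand in the ketone, with C9 as its carbonyl carbon, bonded to the methyl and cyclobutyl groups. C3 and C4 stand in the ketene, with C4 as the methylene end.

Which bonds are gone, and which are new? C4-C9 breaks and O2-C3 breaks, and the ring opens at both. No pair of atoms that is unbonded on the left is bonded on the right. C4-C3 rises to a double bond, and C9-O2 rises to a double bond.

What becomes of C9 as a centre? It is drawn as a stereocentre in the lactone; in the ketone it has three neighbours, one of them doubly bonded.

One set of geometries, optimised at B3LYP-D3(BJ)/def2-SVP, serves both levels; electronic energies in the gas phase are used throughout; a reaction energy is the difference between the separate, relaxed molecules of the two sides. From M06-2X/def2-TZVP to ωB97M-V/def2-TZVP this step's reaction energy goes from 28.8 kcal/mol to 30.2 kcal/mol; the shift is +1.4 kcal/mol. Over 167 counted steps of this class, the median shift is +1.6 kcal/mol and eight of ten fall between +1.0 kcal/mol and +2.1 kcal/mol; this step, one of those counted, lies inside that span. On a further step of the class, the class's rule gives its reaction energy at ωB97M-V/def2-TZVP as the one at M06-2X/def2-TZVP plus 1.6 kcal/mol, give or take 0.6 kcal/mol, as far as that span reaches from the median; it is the shift's spread that the margin measures: how near either level comes to the true value is another matter. On this step: 28.8 kcal/mol plus 1.6 kcal/mol gives 30.4 kcal/mol, against 30.2 kcal/mol at ωB97M-V/def2-TZVP; the difference, 0.2 kcal/mol, is inside the margin.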